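The bonds that have to be made and broken in `Clc1ccc([N+:6]([BH3-:4])=[CH2:1])cc1>>Clc1ccc([N:6]([BH2:4])[CH3:1])cc1` are H4-C1, which forms, and B4-H4, which breaks. As drawn, from left to right, this step is a hydride shift from boron to carbon in the Lewis adduct of a borane and an imine. The step starts from the Lewis adduct of the borane and the imine, and the B-N bond stays; the saddle point and the path are computed here for that adduct alone, in the gas phase. In the reactant, N6 carries a formal positive charge and three substituents: a benzene ring with chlorine para to N6, the methylene carbon C1 joined to N6 by a double bond, and the boron atom B4. B4 carries a formal negative charge and three hydrogens, H4 among them. C1 bears two hydrogens, and N6 is its only neighbour other than these. B4 and C1 are both bonded to N6, and H4 passes between these two atoms. In the product, C1 is a methyl carbon that bears the former H4 beside its two hydrogens, and C1-N6 drops to a single bond. B4 now bears two hydrogens and has three neighbours in all. Both formal charges are gone from the drawing, and N6 and B4 are neutral. Geometries from B3LYP-D3(BJ)/def2-SVP; on them electronic energies in the gas phase, barriers from the reactant at its lowest located minimum. Between B3LYP-D3(BJ)/def2-SVP and B3LYP-D3(BJ)/def2-TZVP this step's barrier moves by +0.3 kcal/mol: from 26.6 kcal/mol to 26.9 kcal/mol. The moves of 108 steps computed alike in its class have the median +0.3 kcal/mol; eight of ten are found in the span from -0.4 kcal/mol to +0.7 kcal/mol: this step lies inside that span. A small median move, +0.3 kcal/mol: the allowance is what to mind; for a next step computed alike, put the B3LYP-D3(BJ)/def2-TZVP barrier at the B3LYP-D3(BJ)/def2-SVP barrier plus the class's median, allowance 0.7 kcal/mol: eight of ten or more of the counted steps lay inside. Taken as it is, this step's barrier at B3LYP-D3(BJ)/def2-SVP misses the one at B3LYP-D3(BJ)/def2-TZVP by 0.3 kcal/mol; adding the median gives 26.9 kcal/mol and leaves 0.0 kcal/mol: within the allowance. The 108 steps counted include this step.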